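Which bonds have to be made and broken in `COC[N:8]=[N+:4]=[N-:9].C[C:6]#[C:5]Br>>COC[n:8]1[n:4][n:9][c:5](Br)[c:6]1C`, and what stands at the reacting atoms on each side? The step drawn here, read from left to right, is a 1,3-dipolar cycloaddition of an azide to an alkyne. N8-C6 and N9-C5 are the two new bonds, and no bonded pair of atoms comes apart: N8-N4 and N4-N9, drawn as the two double bonds of the azide chain, and C6-C5, drawn as the triple bond of the alkyne, stand in the product as bonds of the ring. The azide `COC[N:8]=[N+:4]=[N-:9]` is methoxymethyl azide: N8 carries the methoxymethyl group through its methylene carbon, N4 is the middle atom with the formal positive charge, and N9 is the end atom with the formal negative charge. The alkyne `C[C:6]#[C:5]Br` has two unlike ends: C6 bears a methyl group and C5 a bromine atom. The product `COC[n:8]1[n:4][n:9][c:5](Br)[c:6]1C` is a triazole, a ring of five atoms running N8, N4, N9, C5, C6, with no formal charge on any atom. In that ring the methyl group on C6 and the methoxymethyl group on N8 stand on neighbouring atoms, and the bromine on C5 stands next to N9, which bears no substituent, as does N4. The two levels differ in how the energy is computed, not in the structures: the geometries are those of B3LYP-D3(BJ)/def2-SVP; by reaction energy is meant the difference between the separate, relaxed molecules of the two sides; all energies are electronic energies in the gas phase. This step's reaction energy reads -70.4 kcal/mol at B3LYP/def2-SVP and -77.6 kcal/mol at B3LYP-D3(BJ)/def2-SVP; that is a shift of -7.2 kcal/mol. Over 427 counted steps of this class, the median shift is -6.7 kcal/mol, with eight of ten between -8.2 kcal/mol and -5.3 kcal/mol; this step, one of those counted, lies inside that span. For a further step in this class, take 6.7 kcal/mol off the value at B3LYP/def2-SVP, and the result estimates that step's reaction energy at B3LYP-D3(BJ)/def2-SVP; 1.5 kcal/mol is the margin (how far that span reaches from its median); the margin is on the shift between the two levels alone, not on how accurate either level is. Applied to this step, the rule turns -70.4 kcal/mol into -77.1 kcal/mol (less 6.7 kcal/mol); the calculation at B3LYP-D3(BJ)/def2-SVP has -77.6 kcal/mol; the two values lie 0.5 kcal/mol apart, inside the margin.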